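The labelled reaction `COC(=O)[C:5](=[CH2:1])/[CH:9]=[CH:3]/COC/[CH:4]=[CH:7]/F>>COC(=O)[C:5]1=[CH:9][C@@H:3]2COC[C@H:4]2[C@H:7](F)[CH2:1]1` starts from an open chain with two unsaturated sections. A methyl ester group sits on C5, which carries a double bond to the methylene end C1 and a single bond to C9. C9 bears one hydrogen atom and is doubly bonded to C3, so C1, C5, C9 and C3 make up a conjugated diene with the ester group on an inner carbon. C3 carries a methylene group, and that methylene is linked through an oxygen atom to a second methylene group on C4. C4 is doubly bonded to C7, and C7 bears a fluorine atom. The chain of three atoms between C3 and C4 thus holds the diene and the fluoroalkene in one molecule, and the reaction is an intramolecular Diels-Alder cycloaddition. The diene ends are C1 and C3, and the alkene carbons are C7 and C4. C1-C7 forms, joining the methylene end to the fluorine-bearing carbon, and C3-C4 forms in the same step. C5-C9 rises to a double bond, so the ester group ends up on a ring alkene carbon. C1-C5, C9-C3 and C7-C4 each drop to a single bond. The product `COC(=O)[C:5]1=[CH:9][C@@H:3]2COC[C@H:4]2[C@H:7](F)[CH2:1]1` holds a six-membered carbocycle fused to a five-membered ring with one oxygen atom. C3 and C4 are the fusion carbons, and the fluorine stays on C7, now bonded to C4 and to the methylene carbon C1. How high is the barrier of this step?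

Energies are electronic, at B3LYP-D3(BJ)/def2-SVP; the barrier is counted from the minimum at the reactant end of the path; each number in a solvent rests on single points at the gas-phase geometries and is set against the gas phase; 0.5 kcal/mol or less counts as about the same. The calculation gives this step a barrier of 23.6 kcal/mol in the gas phase. For acetonitrile, the conductor-like model lowers the barrier by 2.3 kcal/mol; SMD lowers it by 3.0 kcal/mol. For toluene, the conductor-like model lowers the barrier by 1.2 kcal/mol; SMD lowers it by 1.5 kcal/mol. Acetonitrile leaves the barrier 1.1 kcal/mol below where toluene leaves it, both in the conductor-like model. By charge is meant the IAO charge. The labelled atoms are the diene carbons C1, C5, C9 and C3 and the alkene carbons C4 and C7: C1-C7 and C3-C4 form, C5-C9 rises to a double bond, and C1-C5, C9-C3 and C7-C4 each drop to a single bond. At the transition state the labelled atoms bear about as much charge, signs aside, as at the reactant end of the path. Of every 100 steps computed alike whose labelled atoms bear about as much charge, signs aside, at the transition state, acetonitrile in the conductor-like model lowers the barrier in 46, leaves it about the same in 36 and raises it in 18: this step is one of the 46 with the lower barrier; in SMD acetonitrile lowers this step's barrier.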